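When one saddle point seems to carry several numbers, which of them is "the barrier" for this ring compound?

Take the drawing and read it atom by atom: `O=[c:2]1[o:4][c:6](-c2ccc(C(F)F)s2)[n:8][s:3]1`. The ring has five atoms: C2, O4, C6, N8 and S3. C2 sits between O4 and S3 and carries a carbonyl oxygen outside the ring. C6 sits between O4 and N8 and carries a thiophene ring, and that thiophene ring in turn bears a difluoromethyl group. N8 closes the ring through its bond to S3.

Now the whole change as drawn: `O=[c:2]1[o:4][c:6](-c2ccc(C(F)F)s2)[n:8][s:3]1>>O=[C:2]=[O:4].FC(F)c1ccc([C:6]#[N+:8][S-:3])s1`. As drawn, from left to right, this step is a loss of carbon dioxide from a 1,3,4-oxathiazol-2-one to a nitrile sulfide. Two bonds break, C6-O4 and S3-C2. C2-O4 rises to a double bond in the carbon dioxide. In the other product, C6-N8 is drawn as a triple bond.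

That leaves three questions for us. How high is the saddle point of this step? From which starting point is that height counted? And what happens to the number when the geometries stay as they are and the energy is taken with another method?

Barriers are counted from the reactant at its lowest located minimum; unless something else is named they are given in electronic energy, in the gas phase, at ωB97M-V/def2-TZVP//B3LYP-D3(BJ)/def2-SVP. For this ring opening, the calculation arrives at a 43.1 kcal/mol barrier in electronic energy above the reactant at its lowest located minimum at ωB97M-V/def2-TZVP//B3LYP-D3(BJ)/def2-SVP in the gas phase.

Turn to the starting point next. One molecule reacts here, so the count begins at that one reactant. The minimum at the reactant end of the path is a starting point of its own, and from there the climb comes out as a 43.1 kcal/mol barrier in electronic energy above the minimum at the reactant end of the path at ωB97M-V/def2-TZVP//B3LYP-D3(BJ)/def2-SVP in the gas phase.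

Then comes the method used for the energy. On the geometries optimised at B3LYP-D3(BJ)/def2-SVP, the saddle point's and those of the minima on both sides, the barrier in electronic energy above the reactant at its lowest located minimum in the gas phase comes to 34.6 kcal/mol at B3LYP-D3(BJ)/def2-SVP, 35.3 kcal/mol at B3LYP-D3(BJ)/6-31G(d), 41.8 kcal/mol at M06-2X/def2-TZVP and 43.1 kcal/mol at ωB97M-V/def2-TZVP. Each of these can also be set beside the method that produced the geometries. Set against B3LYP-D3(BJ)/def2-SVP, B3LYP-D3(BJ)/6-31G(d)//B3LYP-D3(BJ)/def2-SVP moves the barrier, counted from the reactant at its lowest located minimum, by 0.7 kcal/mol, which counts as about the same, both in electronic energy in the gas phase. Set against B3LYP-D3(BJ)/def2-SVP, M06-2X/def2-TZVP//B3LYP-D3(BJ)/def2-SVP raises the barrier, counted from the reactant at its lowest located minimum, by 7.2 kcal/mol, both in electronic energy in the gas phase.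

Where does the step lead, once carbon dioxide has left?

The step has a reaction energy of 18.3 kcal/mol in electronic energy between the minima at the two ends of the path at ωB97M-V/def2-TZVP//B3LYP-D3(BJ)/def2-SVP in the gas phase.

It also has a reaction energy of 7.9 kcal/mol in electronic energy between the minima at the two ends of the path at B3LYP-D3(BJ)/def2-SVP in the gas phase.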